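`COC/[N:2]=[C:3](\C)[O:4][C:8](C)=O>>COC[N:2]([C:3](C)=[O:4])[C:8](C)=O`

`COC(OC)/[N:2]=[C:3](\C)[O:4][C:8](C)=O>>COC(OC)[N:2]([C:3](C)=[O:4])[C:8](C)=O`

As drawn, from left to right, either reaction is a Mumm rearrangement.

The single change between the two structures lies on the carbon attached to N2: the methoxymethyl member has one methoxy group on that carbon, and the dimethoxymethyl member has two. Everything else in the two reactants is the same. Each holds the chain N2, C3, O4, C8. N2 is double-bonded to C3, and C3 carries a methyl group and O4. O4 in turn carries an acetyl group, whose carbonyl carbon is C8. In both reactions N2-C8 forms and O4-C8 breaks, so the acetyl group passes from oxygen to nitrogen. In the same step, as drawn, C3-O4 rises to a double bond and C3-N2 drops to a single bond. The changed group sits directly on N2, one of the two atoms of the new bond, and as drawn it keeps all of its own bonds. Each product is an imide: N2 carries two acetyl groups, with C3 and C8 as their carbonyl carbons, and it still bears the methoxymethyl group in one member and the dimethoxymethyl group in the other.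

A gap is called only where it is larger than 1.0 kcal/mol; all barriers here come from one level, B3LYP-D3(BJ)/def2-SVP, in the gas phase; the two barriers have one kind of zero: the reactant at its lowest located minimum; both kinds of energy are asked on one set of geometries, optimised at B3LYP-D3(BJ)/def2-SVP, with the harmonic frequencies from there; for the free energies every molecule counts as an ideal gas at 1 atm and 298.15 K.

In electronic energy one finds a barrier of 16.4 kcal/mol for the methoxymethyl member and of 15.7 kcal/mol for the dimethoxymethyl member, a gap of 0.7 kcal/mol: too close to call.

The methoxymethyl member's barrier stands at 17.1 kcal/mol and the dimethoxymethyl member's at 15.8 kcal/mol in free energy; the dimethoxymethyl member's is the lower by 1.3 kcal/mol.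

Going from electronic energy to free energy, the barrier of the methoxymethyl member moves by +0.7 kcal/mol, that of the dimethoxymethyl member by +0.1 kcal/mol; taken as the dimethoxymethyl member's barrier less the methoxymethyl member's, the gap is -0.7 kcal/mol in electronic energy and -1.3 kcal/mol in free energy, a move of 0.6 kcal/mol.

Taking the counted pairs of the class together, 136 pairs of 109 reactions, 0.2 kcal/mol is the median size of a barrier's move and 0.3 kcal/mol that of a gap's; eight of ten gaps move by 0.6 kcal/mol or less; among the 70 pairs with a called gap in electronic energy the order is the same in free energy for 66, the other way round for none and too close to call for 4; this pair is among those counted.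

With a further pair of the class in view, carry the gap over from electronic energy to free energy unchanged and allow 0.6 kcal/mol, which covers eight cases of ten; the barriers themselves move no further in this class: 0.2 kcal/mol in the median against 0.3 kcal/mol; what is counted is how the change of the kind of energy carries through a pair, not the error of the harmonic treatment.

For this pair the gap's move is 0.6 kcal/mol: within the 0.6 kcal/mol of eight in ten; and an order that cannot be called in electronic energy is called in free energy: the lower barrier is the dimethoxymethyl member's.

How often such an estimate holds was counted on some computed cases of the class; for further cases it may hold less often.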